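`CC(C)O[CH2:6][C:8][Cl:7]`

Start with what hangs on the two carbons that matter. C8 carries the chlorine Cl7, and its other bond goes to the neighbouring carbon, C6. C6 is a methylene carbon: it bears two hydrogens, one of them named H6, together with an ether oxygen. That oxygen leads on to an isopropyl group, a central carbon with two methyl groups on it. The reaction as drawn is `CC(C)O[CH2:6][C:8][Cl:7]>>CC(C)O/[CH:6]=[CH:8]/[Cl:7]`. As drawn, from left to right, this step is a 1,2-shift of hydrogen in a singlet carbene.

Take the left-hand side, `CC(C)O[CH2:6][C:8][Cl:7]`, and count the bonds at each reacting carbon. C8 has two, one to Cl7 and one to C6, and this is the carbene carbon. C6 has four: to the oxygen, to C8 and to its two hydrogens. The whole molecule is an open chain, with a chlorine at one end and the isopropyl group at the other.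

Now compare the right-hand side, `CC(C)O/[CH:6]=[CH:8]/[Cl:7]`. The H6-C6 bond breaks and the H6-C8 bond forms, so this hydrogen crosses from one carbon to its neighbour. The C6-C8 bond rises to a double bond. That double bond is what is new in the product: C6 now bears the oxygen and one hydrogen, C8 bears Cl7 and the former H6, and the drawing places the oxygen and the chlorine on opposite sides of it. The isopropyl group and the ether oxygen are drawn alike on both sides, and one molecule gives one molecule of the same formula.

Barriers from the reactant at its lowest located minimum, in electronic energy, in the gas phase, on geometries optimised at B3LYP-D3(BJ)/def2-SVP. This step's barrier reads 5.7 kcal/mol at B3LYP-D3(BJ)/def2-SVP and 5.7 kcal/mol at B3LYP-D3(BJ)/def2-TZVP, a move by 0.0 kcal/mol. In its class, 117 steps computed alike, the same change comes to +1.0 kcal/mol in the median and to between +0.3 kcal/mol and +1.8 kcal/mol in eight of ten: this step lies under the lower end of that span. Add the class's median to a barrier at B3LYP-D3(BJ)/def2-SVP: in eight of ten or more of these steps the sum lay within 0.8 kcal/mol of the barrier at B3LYP-D3(BJ)/def2-TZVP; on a next step of the class allow for as much. This step's own sum, 6.7 kcal/mol, misses its barrier at B3LYP-D3(BJ)/def2-TZVP by 1.0 kcal/mol: more than the allowance; with nothing added the two barriers lie 0.0 kcal/mol apart; this step is itself among the 117 steps counted.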